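`C[C:8]#[N+:6][S-:9].CCO[CH:5]=[C:3](C)C>>CCO[C@@H:5]1[S:9][N:6]=[C:8](C)[C:3]1(C)C`

`C[C:8]#[N+:6][S-:9].C[C:3](C)=[CH:5]CC#N>>C[C:8]1=[N:6][S:9][C@H:5](CC#N)[C:3]1(C)C`

The pair shown is made of two reactions of a single class: from left to right as drawn, a 1,3-dipolar cycloaddition of a nitrile sulfide to an alkene each time.

The ethoxy member and the cyanomethyl member start from the same nitrile sulfide, in which C8 carries a methyl group and is joined through N6 to S9, with a formal plus charge on N6 and a formal minus charge on S9. Its partner on the left-hand side is in each case an alkene, with C3 bearing two methyl groups and C5 bearing one hydrogen and the varied group. The right-hand side is in each case one neutral molecule with a five-membered ring. The ring runs S9, N6, C8, C3, C5 and back to S9. Two bonds are new there: C8-C3 and S9-C5. C8-N6, a triple bond on the left, is a double bond on the right, and C3-C5 drops to a single bond. No bond is gone entirely. The one group changed sits on C5, an atom whose bonds change, and it stays on C5 on both sides. In the ethoxy member, the oxygen of the ethoxy group is bonded directly to C5. In the cyanomethyl member, a methylene carbon is bonded to C5, and the cyano group stands on that methylene carbon, one atom removed from C5.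

Neither the kind of energy nor the medium changes: each number is an electronic reaction energy in the gas phase; structures are not part of the comparison: reactants and products are those optimised at B3LYP-D3(BJ)/def2-SVP for both levels; either member's reaction energy is a difference between the separate, relaxed molecules of the two sides: right-hand side less left-hand side; two reaction energies within 1.0 kcal/mol of each other are too close to call; otherwise the more negative one is named as the lower.

The ethoxy member has a reaction energy of -31.6 kcal/mol at B3LYP/def2-SVP, the cyanomethyl member one of -29.1 kcal/mol; the ethoxy member's reaction energy is the lower of the two, by 2.5 kcal/mol.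

Taken at B3LYP-D3(BJ)/def2-SVP, the reaction energy is -41.8 kcal/mol in the ethoxy member's case and -41.7 kcal/mol in the cyanomethyl member's: too close to call, the difference being 0.1 kcal/mol.

The difference, the cyanomethyl member's reaction energy less the ethoxy member's, is itself a reaction energy: that of a formal exchange, the cyanomethyl member's reaction run forwards and the ethoxy member's run backwards.

The shifts from B3LYP/def2-SVP to B3LYP-D3(BJ)/def2-SVP are -10.2 kcal/mol (the ethoxy member) and -12.6 kcal/mol (the cyanomethyl member): the difference goes from +2.5 kcal/mol to +0.1 kcal/mol, a change of 2.4 kcal/mol.

For this class the count runs over 1,131 pairs, which draw on 621 reactions: 0.9 kcal/mol is the median size of a difference's change, 10.1 kcal/mol that of a reaction energy's shift; in eight pairs out of ten the change is 1.9 kcal/mol or less; for the 879 pairs that can be ranked at B3LYP/def2-SVP, the ranking at B3LYP-D3(BJ)/def2-SVP is the same in 792, reversed in 6 and too close to call in 81; this pair was itself counted.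

Given a further pair from this class, take the difference at B3LYP-D3(BJ)/def2-SVP to be its value at B3LYP/def2-SVP: within 1.9 kcal/mol of that value eight times out of ten; the ranking is kept in 792 of 879 ranked pairs; single reaction energies are shifted at least twice as much, 10.1 kcal/mol against 0.9 kcal/mol in the median; the counts compare one setting with the other and give no verdict on either level.

Carried over unchanged, this pair's difference would be off by 2.4 kcal/mol, outside the 1.9 kcal/mol allowed; and a ranking is possible at B3LYP/def2-SVP (the ethoxy member lower) but not at B3LYP-D3(BJ)/def2-SVP.

How often such an estimate holds was counted on some computed cases of the class; for further cases it may hold less often.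

The reaction energies are better taken from ωB97M-V/def2-TZVP, which on the same geometries gives -50.2 kcal/mol for the ethoxy member and -49.2 kcal/mol for the cyanomethyl member.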